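How does this step join its two molecules, and what margin can I keep when I carry its numbers over to a further step of its class?

Start with the groups on the reacting atoms. The first molecule, `CC(=O)[N-:2]/[N+:9](C)=[N:1]/C(F)F`, is an open chain of three nitrogens: N2 carries an acetyl group and a formal negative charge, N9 carries a methyl group and a formal positive charge, and N1 carries a difluoromethyl group and is joined to N9 by a double bond. The second molecule, `CO[C:6]#[CH:4]`, has a triple bond C4-C6, with a methoxy group on C6 and a hydrogen on C4. The whole reaction as drawn is `CC(=O)[N-:2]/[N+:9](C)=[N:1]/C(F)F.CO[C:6]#[CH:4]>>CO[C:6]1=[CH:4][N:1](C(F)F)[N:9](C)[N:2]1C(C)=O`.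

As drawn, from left to right, this step is a 1,3-dipolar cycloaddition of an azimine to an alkyne.

The product, `CO[C:6]1=[CH:4][N:1](C(F)F)[N:9](C)[N:2]1C(C)=O`, is a five-membered ring of N1, N9, N2, C6 and C4, with three nitrogens in a row. N1-C4 forms between the nitrogen bearing the difluoromethyl group and the carbon bearing the hydrogen. N2-C6 forms between the nitrogen bearing the acetyl group and the carbon bearing the methoxy group. No bond breaks outright. N1-N9 drops to a single bond, and C4-C6, a triple bond on the left, is a double bond on the right. The product carries no formal charges.

One set of geometries, optimised at B3LYP-D3(BJ)/def2-SVP, serves both levels; reaction energies are differences between the separate, relaxed molecules of the two sides; all energies are electronic energies in the gas phase. This step's reaction energy is -64.6 kcal/mol at B3LYP/def2-SVP and -73.0 kcal/mol at B3LYP-D3(BJ)/def2-SVP, a shift of -8.4 kcal/mol. Within the class, over 413 counted steps, the median shift is -8.1 kcal/mol, with eight of ten between -9.8 kcal/mol and -6.8 kcal/mol; among those counted, this step lies inside that span. For a further step of this class, take 8.1 kcal/mol off its reaction energy at B3LYP/def2-SVP to estimate the one at B3LYP-D3(BJ)/def2-SVP, allowing 1.7 kcal/mol, as far as that span reaches from the median; such a margin covers the move from one level to the other and says nothing of the error left at the second. On this step: -64.6 kcal/mol less 8.1 kcal/mol gives -72.7 kcal/mol; the calculation at B3LYP-D3(BJ)/def2-SVP has -73.0 kcal/mol, 0.3 kcal/mol away, inside the margin.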